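`O[C@H](CCc1ccccc1)C[C:2](c1ccccc1)=[O:3].[RuH2:1]<-1<-2(<-[C-]#[O+])<-[NH:5](CC[P]2(C(C)C)C(C)C)CC[P]1(C(C)C)C(C)C`

Next to the metal Ru1 sit H1 and a second hydride, and the other groups follow from this step, which brings a ruthenium pincer hydride together with a hydroxy ketone: `O[C@H](CCc1ccccc1)C[C:2](c1ccccc1)=[O:3].[RuH2:1]<-1<-2(<-[C-]#[O+])<-[NH:5](CC[P]2(C(C)C)C(C)C)CC[P]1(C(C)C)C(C)C>>O[C@H](CCc1ccccc1)C[C@@H:2](c1ccccc1)[O-:3].[RuH+:1]<-1<-2(<-[NH:5](CC[P]1(C(C)C)C(C)C)CC[P]2(C(C)C)C(C)C)<-[C-]#[O+]`. The ligands of Ru1 at the start include carbon monoxide and an amine pincer with two diisopropylphosphino arms. In the pincer, ethylene bridges link N5 to each phosphorus atom, and each arm closes a five-membered ring with Ru1. N5 also carries H5. Arrows in the drawing mark ligands that give both electrons of the bond. The origin of both geometries and energies is OrbMol v2, a neural network potential. The ketone holds its carbonyl group at C2-O3, and C2 carries a phenyl ring. On its other side a methylene group leads to a carbon with a hydroxyl group and a phenethyl chain. As the drawing has it, C2-H1 forms, and Ru1-H1 breaks. The end form draws C2 with four groups, namely phenyl, O3, the former H1 and the methylene group, and O3 now carries a negative charge, while ruthenium carries a positive one. What happens here is a hydride transfer from ruthenium to a carbonyl carbon, which gives an ion pair. The drawing leaves several things open. How far has H1 travelled at the transition state? Does C2-O3 still look like a carbonyl group there? Does N5 stay on Ru1, and has H5 begun to reach O3? What path does H1 take between Ru1 and C2, and at what angle does H5 meet O3? What holds the charged partners together after the step? The account begins before the step. At the start the two drawn molecules make up one complex. No bond lengths are given for the start and the end, as too few were checked. The answers for the saddle point come in turn. At the saddle point C2-H1 reads 1.62 Å, and Ru1-H1 is 1.79 Å at the saddle point. O3-C2 is 1.25 Å at the saddle, and Ru1-N5 measures 2.18 Å in the transition state. O3···H5 is 2.07 Å at the saddle, and N5-H5 is 1.03 Å in the transition structure. The angle Ru1-H1-C2 measures 148° at the saddle, and at the transition state the angle N5-H5-O3 comes to 149°. The last question belongs to the form after the step. At the end H5 is still on N5 and holds O3, and the two ions lie together as a pair. At the end H1 still bridges to Ru1, though no bond is drawn. How much energy does the whole step take? OrbMol v2 was fitted to ωB97M-V/def2-TZVPD, and a small network trained at that level on like steps corrected its electronic energies. Zero-point energy is not part of the electronic energies, and a hydrogen moves in this step. The measure is gas-phase electronic energy, from the starting form. The path crosses a saddle point 12.0 kcal/mol above the start. Only one starting conformer and arrangement of the partners was followed. The second minimum sits 7.5 kcal/mol above the first. That leaves 4.5 kcal/mol for the reverse step.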